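What is the barrier of the step `O=[C:9]1[CH:8]=[C:5](c2ccoc2)[CH2:6]1>>O=[C:9]=[CH:8][C:5](c1ccoc1)=[CH2:6]`, and on what does its number depend?

C9-C6 breaks, and no bond forms. C9-C8 rises to a double bond, C5-C6 rises to a double bond, and C8-C5 drops to a single bond. The reactant as drawn holds a four-membered ring and, as a substituent, a five-membered ring with one oxygen. C9 carries the carbonyl oxygen, C8 one hydrogen, C6 two hydrogens, and C5 the substituent. In the product the atoms C9, C8, C5 and C6 form an open chain, with C9 still bound to its oxygen and C6 a methylene end on C5. As drawn, from left to right, this step is an electrocyclic ring opening of a cyclobutenone to a vinylketene.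

Three questions are open. How high does the saddle point stand above the reactant? From which starting point is that height counted? How far does the number move with the level of theory and with the medium?

The setting, unless another is named: electronic energy, ωB97M-V/def2-TZVP//B3LYP-D3(BJ)/def2-SVP, the gas phase, with a barrier measured from the reactant at its lowest located minimum. In that setting the ring opening meets a barrier that comes to 28.4 kcal/mol above the reactant at its lowest located minimum, in electronic energy at ωB97M-V/def2-TZVP//B3LYP-D3(BJ)/def2-SVP in the gas phase.

The starting point comes next. The minimum at the reactant end of the path is a zero of its own, and from it the calculation finds a barrier that comes to 27.2 kcal/mol above the minimum at the reactant end of the path, in electronic energy at ωB97M-V/def2-TZVP//B3LYP-D3(BJ)/def2-SVP in the gas phase.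

Now the level of theory, on unchanged geometries. With the saddle point and the minima on both sides kept as optimised at B3LYP-D3(BJ)/def2-SVP, the barrier in electronic energy above the reactant at its lowest located minimum in the gas phase comes to 25.9 kcal/mol at B3LYP-D3(BJ)/def2-SVP, 28.1 kcal/mol at M06-2X/6-311+G(d,p), 28.8 kcal/mol at PBE0-D3(BJ)/def2-SVP, 27.7 kcal/mol at PBE0-D3(BJ)/def2-TZVP and 28.4 kcal/mol at ωB97M-V/def2-TZVP. Each of these can also be read as a shift. Taking the first comparison, with B3LYP-D3(BJ)/def2-SVP as the reference, M06-2X/6-311+G(d,p)//B3LYP-D3(BJ)/def2-SVP gives a barrier, counted from the reactant at its lowest located minimum, that is 2.2 kcal/mol higher, in electronic energy in the gas phase. In the second, with B3LYP-D3(BJ)/def2-SVP as the reference, PBE0-D3(BJ)/def2-SVP//B3LYP-D3(BJ)/def2-SVP gives a barrier, counted from the reactant at its lowest located minimum, that is 2.9 kcal/mol higher, in electronic energy in the gas phase. In the third, with B3LYP-D3(BJ)/def2-SVP as the reference, PBE0-D3(BJ)/def2-TZVP//B3LYP-D3(BJ)/def2-SVP gives a barrier, counted from the reactant at its lowest located minimum, that is 1.8 kcal/mol higher, in electronic energy in the gas phase.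

Last comes the medium, with four continuum settings to go through. For the first of them, the barrier, counted from the reactant at its lowest located minimum, rises by 1.1 kcal/mol on the way from the gas phase into a conductor-like polarizable continuum model of toluene, at B3LYP-D3(BJ)/def2-SVP, in electronic energy. For the second, the barrier, counted from the reactant at its lowest located minimum, rises by 2.0 kcal/mol on the way from the gas phase into the SMD (solvation model based on density) continuum model of toluene, at B3LYP-D3(BJ)/def2-SVP, in electronic energy. For the third, the barrier, counted from the reactant at its lowest located minimum, rises by 2.0 kcal/mol on the way from the gas phase into a conductor-like polarizable continuum model of acetonitrile, at B3LYP-D3(BJ)/def2-SVP, in electronic energy. For the fourth, the barrier, counted from the reactant at its lowest located minimum, rises by 2.7 kcal/mol on the way from the gas phase into the SMD (solvation model based on density) continuum model of acetonitrile, at B3LYP-D3(BJ)/def2-SVP, in electronic energy.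

Where does the step lead? The path ends with a 1.4 kcal/mol reaction energy between the minima at the two ends of the path, in electronic energy at ωB97M-V/def2-TZVP//B3LYP-D3(BJ)/def2-SVP in the gas phase. The second figure is a 0.7 kcal/mol reaction energy between the minima at the two ends of the path, in electronic energy at B3LYP-D3(BJ)/def2-SVP in the gas phase.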